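`C[O:4]/[N+:7]([O-:6])=[C:1](/C)N`

C1-O4 forms and O4-N7 breaks. Those are the two events I have to track. I start from `C[O:4]/[N+:7]([O-:6])=[C:1](/C)N`. Here O4 carries a methyl group and is bonded to N7. N7 bears a formal positive charge, O6 a formal negative one, and N7 is double-bonded to C1. C1 also holds a methyl group and an amino group.

Now the other end, `C[O:4][C:1](C)(N)[N:7]=[O:6]`. The methoxy oxygen O4 is attached to C1. C1 has four single bonds: to O4, to its methyl group, to the amino group and to N7. So C1-N7 drops to a single bond. N7-O6 rises to a double bond, and both formal charges are gone. The methoxy group has shifted from nitrogen to the neighbouring carbon, within one molecule.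

What does the saddle point look like? O4 has to reach C1 while still attached to N7, and C1 and N7 are themselves bonded. So C1, N7 and O4 form a three-membered ring at the saddle point. O6 lies outside that ring, and with it the bond N7-O6.

I need a convention: what follows is electronic energy at B3LYP-D3(BJ)/def2-SVP in the gas phase wherever nothing else is named, with each barrier counted from the minimum at the reactant end of the path. The saddle point and the two minima were optimised there, and the remaining levels are single points on those structures.

My questions are these. How high is the barrier at the level of the geometries? What does each of the other levels give for it? Which way, and by how much, does each differ from the starting value?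

I take the barriers as one set: with the saddle point and the minima on both sides kept as optimised at B3LYP-D3(BJ)/def2-SVP, the barrier in electronic energy above the minimum at the reactant end of the path in the gas phase comes to 25.2 kcal/mol at B3LYP-D3(BJ)/def2-SVP, 26.0 kcal/mol at B3LYP/def2-SVP, 33.2 kcal/mol at M06-2X/def2-TZVP and 28.7 kcal/mol at ωB97M-V/def2-TZVP.

Next I turn to the reaction energy. At the level of the geometries I find a -11.7 kcal/mol reaction energy in electronic energy between the minima at the two ends of the path at B3LYP-D3(BJ)/def2-SVP in the gas phase. The next level in line has a -10.3 kcal/mol reaction energy in electronic energy between the minima at the two ends of the path at B3LYP/def2-SVP//B3LYP-D3(BJ)/def2-SVP in the gas phase. Then comes a -17.5 kcal/mol reaction energy in electronic energy between the minima at the two ends of the path at M06-2X/def2-TZVP//B3LYP-D3(BJ)/def2-SVP in the gas phase. The final entry is a -18.4 kcal/mol reaction energy in electronic energy between the minima at the two ends of the path at ωB97M-V/def2-TZVP//B3LYP-D3(BJ)/def2-SVP in the gas phase.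

Now the shifts of the barrier, in the same order of levels. Set against B3LYP-D3(BJ)/def2-SVP, B3LYP/def2-SVP//B3LYP-D3(BJ)/def2-SVP moves the barrier, counted from the minimum at the reactant end of the path, by 0.8 kcal/mol, which counts as about the same, both in electronic energy in the gas phase. Set against B3LYP-D3(BJ)/def2-SVP, M06-2X/def2-TZVP//B3LYP-D3(BJ)/def2-SVP raises the barrier, counted from the minimum at the reactant end of the path, by 8.0 kcal/mol, both in electronic energy in the gas phase. Set against B3LYP-D3(BJ)/def2-SVP, ωB97M-V/def2-TZVP//B3LYP-D3(BJ)/def2-SVP raises the barrier, counted from the minimum at the reactant end of the path, by 3.5 kcal/mol, both in electronic energy in the gas phase.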